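`O=[c:6]1[o:7][c:9](-c2cccc(C3CCCC3)c2)[n:8][s:2]1>>O=[C:6]=[O:7].c1cc(C2CCCC2)cc([C:9]#[N+:8][S-:2])c1`

`CC(=O)c1cccc(-[c:9]2[n:8][s:2][c:6](=O)[o:7]2)c1>>CC(=O)c1cccc([C:9]#[N+:8][S-:2])c1.O=[C:6]=[O:7]`

The two reactions drawn here belong to one class: read from left to right, each is a loss of carbon dioxide from a 1,3,4-oxathiazol-2-one to a nitrile sulfide.

The reacting part is the same in the cyclopentyl member and the acetyl member: a five-membered ring of S2, C6, O7, C9 and N8, with a benzene ring attached at C9. In this ring, C6 stands between S2 and O7 and carries a carbonyl oxygen outside the ring. C9 stands between O7 and N8, and N8 is bonded to S2. Both reactions break the same two ring bonds, C9-O7 and S2-C6, and no bond forms between atoms that were apart. The ring opens into two molecules. One is carbon dioxide, in which C6 holds its carbonyl oxygen and O7, and C6-O7 rises to a double bond. The other is a nitrile sulfide, with C9 still on the benzene ring, a triple bond drawn for C9-N8, and S2 at the far end, still joined to N8. As drawn, N8 has a formal positive charge and S2 a formal negative one.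

The one group that is changed stands on the benzene ring: a cyclopentyl group, a saturated five-carbon ring, in the cyclopentyl member, and an acetyl group, a carbonyl carbon bearing a methyl, in the acetyl member. In each it is meta to the ring carbon that bears C9. That position is away from the reacting atoms: it is neither on C9 nor on the carbon joined to C9. The group stands unchanged in the nitrile sulfide.

No lower barrier is named where the two lie within 1.0 kcal/mol; no structure is optimised anew for either level: the geometries are those of B3LYP-D3(BJ)/def2-SVP; both members' barriers are counted from the reactant at its lowest located minimum; electronic energy and the gas phase apply to every barrier here.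

The cyclopentyl member comes to a barrier of 39.8 kcal/mol at M06-2X/def2-TZVP, the acetyl member to one of 41.2 kcal/mol; between the two lies a gap of 1.4 kcal/mol, the cyclopentyl member being the lower.

The barriers at ωB97M-V/def2-TZVP are 41.0 kcal/mol for the cyclopentyl member and 42.3 kcal/mol for the acetyl member: the cyclopentyl member has the lower barrier, by 1.3 kcal/mol.

Between M06-2X/def2-TZVP and ωB97M-V/def2-TZVP the two barriers move by +1.2 kcal/mol (the cyclopentyl member) and +1.1 kcal/mol (the acetyl member); the gap between the two, counted as the acetyl member's barrier less the cyclopentyl member's, changes from +1.4 kcal/mol to +1.3 kcal/mol, by 0.1 kcal/mol.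

Among 189 counted pairs that 157 reactions of the class form, a gap moves by 0.1 kcal/mol in the median where a barrier moves by 1.1 kcal/mol (sizes alone), and by 0.3 kcal/mol or less in eight pairs of ten; 97 of the pairs have a gap that is called at M06-2X/def2-TZVP: at ωB97M-V/def2-TZVP the order is kept in 96 of these, turned round in none and too close to call in 1; the count takes in this pair too.

Turning to a further pair of the class, take the gap at M06-2X/def2-TZVP as the estimate of the gap at ωB97M-V/def2-TZVP, usually to within 0.3 kcal/mol; a single barrier is another matter: its median move, 1.1 kcal/mol, is at least twice the gap's, 0.1 kcal/mol; none of these numbers says how accurate either level is.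

The gap of this pair moves by 0.1 kcal/mol, which lies within the 0.3 kcal/mol that covers eight cases of ten; the cyclopentyl member has the lower barrier at M06-2X/def2-TZVP and at ωB97M-V/def2-TZVP alike: the order holds.

How often such an estimate holds was counted on some computed cases of the class; for further cases it may hold less often.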